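Look at which groups sit on the reacting atoms, as the reaction is drawn: `CC(=O)[C:1]#[N+:3][N-:9]C.CN(C)C(=O)[C:2]#[N:5]>>CC(=O)[c:1]1[n:3][n:9](C)[c:2](C(=O)N(C)C)[n:5]1`. The step drawn here, read from left to right, is a 1,3-dipolar cycloaddition of a nitrile imine to a cyano group.

What is the molecule on the left, `C[N-:9][N+:3]#[C:1]C(C)=O`? Its reacting chain runs through three atoms: C1, N3 and N9. C1 carries an acetyl group, and N9 carries a methyl group. C1 and N3 share a triple bond. N3 bears a formal positive charge and N9 a formal negative charge. And its partner, `CN(C)C(=O)[C:2]#[N:5]`? Its cyano group is the triple bond between C2 and N5, and C2 carries a dimethylamide group.

What stands on the product side? One molecule, `CC(=O)[c:1]1[n:5][c:2](C(=O)N(C)C)[n:9](C)[n:3]1`, with a five-membered ring of two carbons and three nitrogens, and with no formal charges. Which bonds are new? There are two: C1-N5 closes one side of the ring, and N9-C2 closes the other. Which bonds are gone? No link between two atoms is lost outright, but the two triple bonds are gone: C1-N3 and N5-C2 are each drawn triple on the left and as ring bonds on the right. The methyl group on N9 now stands next to the dimethylamide group on C2.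

The class is one in which two molecules become one; both reaction energies are taken between the separate, relaxed molecules of the two sides, the reactant side's energy being taken off the product side's; the geometries, the harmonic frequencies and the energies all come from one level, B3LYP-D3(BJ)/def2-SVP in the gas phase. In electronic energy the reaction energy is -87.7 kcal/mol, with zero-point energy -82.1 kcal/mol: this step's correction comes to +5.6 kcal/mol. The correction is a change in zero-point energy, the energy that every vibration keeps even at absolute zero: two molecules end as one, so free motion has turned into further vibrations, and the product side holds more zero-point energy. Leaving the class aside and counting all 22,029 computed steps in which two molecules become one, none larger than 28 non-hydrogen atoms, the correction has a median of +4.5 kcal/mol, and four in five lie between +3.4 kcal/mol and +5.6 kcal/mol; for a similar step of a class not counted here: add 4.5 kcal/mol to its electronic reaction energy; margin 1.1 kcal/mol. That margin comes from the classes counted, most of them cycloadditions, and holds less often outside them. The 63 steps counted for this class have their median correction at +5.4 kcal/mol, and four in five of the corrections lie between +5.0 kcal/mol and +6.5 kcal/mol; this step's own correction lies inside that range. For a further step of the class: add 5.4 kcal/mol to its electronic reaction energy to obtain the one with zero-point energy; margin 1.1 kcal/mol (how far that range reaches from its median); it is the correction's spread that the margin measures: how accurate the reaction energy is at this level is another matter. For this step the count of molecules alone leads to -83.2 kcal/mol, the calculation to -82.1 kcal/mol: a gap of 1.1 kcal/mol, inside the count's margin of 1.1 kcal/mol. The class's rule, worked likewise: -87.7 kcal/mol plus 5.4 kcal/mol gives -82.3 kcal/mol, 0.2 kcal/mol from the computed -82.1 kcal/mol, inside the class's margin of 1.1 kcal/mol; the nearer estimate is the class's.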